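Question: how does the step `[H]/[N:3]=[C:7](\C)[N:8]=[C:5]=C.C=[CH:6]N>>C=[C:5](/[N:8]=[C:7](/C)[NH2:3])[C:6](=C)N` run along its path, where does its transition state lie, and how high is its barrier?

Start from the structures as drawn. In `[H]/[N:3]=[C:7](\C)[N:8]=[C:5]=C` the carbon C5 is the middle atom of a cumulated unit: it is doubly bonded to N8 on one side and to a terminal methylene group on the other. N8 is singly bonded to C7, which carries a methyl group and is doubly bonded to N3, and N3 bears one hydrogen. In `C=[CH:6]N` the carbon C6 carries an amino group, the hydrogen H6 and a double bond to a methylene end. The product `C=[C:5](/[N:8]=[C:7](/C)[NH2:3])[C:6](=C)N` shows what must happen. C5-C6 forms and joins the two partners. C6-H6 breaks. N3-H6 forms, so N3 ends as an amino nitrogen. Within the chain, C7-N3 drops to a single bond, C7-N8 rises to a double bond, and C5-N8 drops to a single bond. The reacting atoms C5, C6, H6, N3, C7 and N8 form a ring of six atoms in the transition state.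

What would one expect from these structures alone? The forecaster reasoned that C5 is strongly electrophilic and the partner electron rich, so that the two carbons could begin bonding while H6 stays close to C6. The forecaster judged the transfer of a vinylic hydrogen to be costly, since it thought this bond strong and not activated. It therefore expected C5-C6 to change before N3-H6. It expected the path to run in two stages through one saddle, with the hydrogen transfer expected to finish beyond the top. The forecaster argued that the step should release much energy, yet it expected the transition state to be central. The barrier should, in the forecaster's view, be neither small nor prohibitive.

Two conventions come before the numbers. For the energies, the level is B3LYP-D3(BJ)/def2-SVP in the gas phase and the energies are given in electronic energy, unless something else is named; a barrier is counted from the complex of the two partners. For the bonds, by bond order is meant the Wiberg bond order in the IAO basis.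

Now follow the path from the reactant end, looking at the distance between the two carbons and at the position of H6 between C6 and N3. The calculation gives this standing: 25% into the stretch of the path in which the bonds change, the electronic energy at B3LYP-D3(BJ)/def2-SVP in the gas phase stands at 17.1 kcal/mol above the complex of the two partners; C5-C6 is 2.33 Å long (bond order 0.11), N3-H6 is 1.73 Å long (0.10), C6-H6 is 1.10 Å long (0.81).

The next place to look is the top of the profile, with the same three bonds in view. According to the calculation, 58% into that stretch the energy stands at 28.5 kcal/mol; C5-C6 is 2.00 Å long (bond order 0.41), N3-H6 is 1.44 Å long (0.33), C6-H6 is 1.27 Å long (0.54). Where does the saddle sit? The calculation finds that the transition state lies at 58% of the stretch of the path in which the bonds change. On its position: the blind forecast that the transition state would be central does not hold: judged by how far the bond changes have come, the transition state is early.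

How do the two bonds to H6 relate? The calculation finds that along the path C6-H6 and N3-H6 change together. On the sequence of carbon-carbon bonding and hydrogen arrival: the blind forecast that C5-C6 would change before N3-H6 along the path has the numbers leaning in its favour: the bond orders at the saddle put C5-C6 ahead, though the lead is not large enough on every measure for a firm call. On the shape of the path: the forecast that the path would run in two stages does not hold: the path runs in one stage.

There remains the height. The calculation gives a barrier of 28.5 kcal/mol in electronic energy above the complex of the two partners at B3LYP-D3(BJ)/def2-SVP in the gas phase. A single-point evaluation on the same geometries gives a barrier of 35.1 kcal/mol in electronic energy above the complex of the two partners at ωB97M-V/def2-TZVP//B3LYP-D3(BJ)/def2-SVP in the gas phase. On the height: the blind forecast of 27.0 kcal/mol for the barrier in electronic energy above the complex of the two partners at B3LYP-D3(BJ)/def2-SVP in the gas phase came out 1.5 kcal/mol too low, which counts as a hit.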